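Look at which groups sit on the reacting atoms in `O=C1CC[N+:1](=[CH2:6])[N-:8]1.Br[C:9]#[CH:3]>>O=C1CC[N:1]2[CH2:6][CH:3]=[C:9](Br)[N:8]12`. The step drawn here, read from left to right, is a 1,3-dipolar cycloaddition of an azomethine imine to an alkyne. What do you see in the left-hand molecule? It is a five-membered ring of N1, N8, a carbonyl carbon and two ring methylene carbons. N1 carries the positive charge and holds a methylene end, C6, outside the ring through a double bond. N8 carries the negative charge and stands next to the carbonyl carbon. And the partner? The alkyne has two different ends: C9 bears bromine and C3 bears hydrogen. Which bonds change? C6-C3 forms and N8-C9 forms, so C6 joins the hydrogen-bearing end and N8 joins the bromine-bearing end. C6-N1 drops to a single bond, and C3-C9 drops to a double bond. What is new in the product? A second five-membered ring, made of N1, C6, C3, C9 and N8, shares both nitrogens with the original ring. Neither nitrogen carries a formal charge now, and bromine stands on C9 of the new double bond. The geometries come from B3LYP-D3(BJ)/def2-SVP; the barriers, electronic energies in the gas phase, count from the separated molecules. This step's barrier reads 12.9 kcal/mol at B3LYP/def2-SVP and 5.5 kcal/mol at B3LYP-D3(BJ)/def2-SVP, a move by -7.4 kcal/mol. For that change the class's median is -8.6 kcal/mol over 392 steps computed alike; eight of ten lie between -10.1 kcal/mol and -7.3 kcal/mol; this step lies inside that span. The barrier at B3LYP-D3(BJ)/def2-SVP of a next step computed alike is estimated by its barrier at B3LYP/def2-SVP with the class's median added, give or take 1.5 kcal/mol: eight of ten or more of the counted steps lay inside. The bare distance between this step's two barriers is 7.4 kcal/mol; the sum with the median, 4.3 kcal/mol, is 1.2 kcal/mol off, within the allowance. The 392 steps counted include this step.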